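`C[C@@:9]1([C:3](=O)c2ccccc2)[CH:7]=[CH:1][CH:6]=[CH:2]1`

A methyl group and a benzoyl group sit on the same ring carbon, C9, in the reaction `C[C@@:9]1([C:3](=O)c2ccccc2)[CH:7]=[CH:1][CH:6]=[CH:2]1>>C[C:9]1=[CH:2][CH:6]=[CH:1][C@H:7]1[C:3](=O)c1ccccc1`. The carbonyl carbon of the benzoyl group is C3, and C9 has two ring neighbours, C7 and C2, each bearing one hydrogen. The step drawn here, read from left to right, is a [1,5]-sigmatropic shift of an acyl group around a cyclopentadiene ring.

What does the reactant look like? Its five-membered ring is made of C9, C7, C1, C6 and C2. C9 is the one saturated ring carbon, with four bonds: to the methyl carbon, to C3, to C7 and to C2. The other four ring carbons each bear one hydrogen. They carry two double bonds, one between C7 and C1 and one between C6 and C2, and the single bond C1-C6 links these two.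

Which bonds are made and lost? One bond breaks and one forms, both at C3. C3-C9 breaks. C3-C7 forms. C3 keeps its oxygen and its phenyl ring as drawn, and C9 keeps its methyl group.

What becomes of the double bonds of the ring? All four ring bonds from C7 round to C9 change their order. C7-C1 drops to a single bond. C1-C6 rises to a double bond. C6-C2 drops to a single bond. C9-C2 rises to a double bond.

What is new in the product? The bond from C7 to the benzoyl group is new, and C7 is now the saturated ring carbon and a stereocentre, bearing its hydrogen and that group. C9 now bears the methyl group alone and stands in a double bond. Reactant and product are isomers.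

Counted from the reactant at its lowest located minimum; in this class one molecule passes through the saddle point; all at B3LYP-D3(BJ)/def2-SVP in the gas phase, the geometries and harmonic frequencies too. Zero-point energy is what a molecule's vibrations keep at absolute zero; a barrier takes in its change from starting point to saddle point. 20.6 kcal/mol in electronic energy, 19.0 kcal/mol with zero-point energy: a correction of -1.6 kcal/mol. Over 145 counted reactions of the class: a median of -1.0 kcal/mol, -1.5 kcal/mol to -0.8 kcal/mol for four in five. Among these reactions a correction of -1.0 kcal/mol brought the electronic barrier to the one with zero-point energy, within a margin of 0.5 kcal/mol, in at least four cases in five. Here: 20.6 kcal/mol less 1.0 kcal/mol leaves 19.6 kcal/mol, against 19.0 kcal/mol computed: 0.6 kcal/mol apart, outside the margin.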